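`COC(=O)[C:5]1=[C:7](C(F)(F)F)[N:2](C)[C:4](=[O:6])[C:8]1=O`

Both reactants are five-membered rings with two adjacent carbonyl groups, a ring nitrogen bearing a methyl group, and an ester group on the ring double bond. One carries a trifluoromethyl group on C7, as in `COC(=O)[C:5]1=[C:7](C(F)(F)F)[N:2](C)[C:4](=[O:6])[C:8]1=O`, and the other carries a (methoxycarbonyl)methyl group on C7, as in `COC(=O)C[C:7]1=[C:5](C(=O)OC)[C:8](=[O:9])[C:4](=[O:6])[N:2]1C`. The trifluoromethyl member reacts as drawn in `COC(=O)[C:5]1=[C:7](C(F)(F)F)[N:2](C)[C:4](=[O:6])[C:8]1=O>>COC(=O)[C:5](/[C:7](C(F)(F)F)=[N:2]/C)=[C:8]=O.[C-:4]#[O+:6]`, and the (methoxycarbonyl)methyl member changes the same bonds. Two bonds break, N2-C4 and C4-C8, and C4 leaves with O6 as carbon monoxide. In the drawn product C4-O6 rises to a triple bond, N2-C7 rises to a double bond, C5-C7 drops to a single bond and C8-C5 rises to a double bond, with C8 as the central carbon of a ketene. The group that varies stands on C7, which is not an end of either breaking bond and lies next to N2, an end of N2-C4.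

The forecaster reasoned that C7 would take up positive charge in the transition state. It reasoned that donation from the nitrogen lone pair would drive the loss of the carbonyl carbon. The forecaster argued that the trifluoromethyl group would pull electron density from that very atom and would weaken this donation. The (methoxycarbonyl)methyl group was expected to act like a plain alkyl group whose ester would sit too far out to touch the conjugated system. The penalty should fall mostly on the transition state. The forecaster expected the trifluoromethyl member to have the higher barrier, and it guessed a figure for the gap between the two.

Energies are given in electronic energy at ωB97M-V/def2-TZVP//B3LYP-D3(BJ)/def2-SVP in the gas phase, unless something else is named, and a barrier is counted from the reactant at its lowest located minimum. On the ordering of the two barriers, the blind forecast that the (methoxycarbonyl)methyl member would have the lower barrier does not hold: the barrier in electronic energy above the reactant at its lowest located minimum at ωB97M-V/def2-TZVP//B3LYP-D3(BJ)/def2-SVP in the gas phase for the trifluoromethyl member, 41.1 kcal/mol, is lower than that for the (methoxycarbonyl)methyl member, 45.4 kcal/mol. The blind forecast of 2.0 kcal/mol for the gap by which the (methoxycarbonyl)methyl member would lie below the other, both barriers taken in electronic energy above the reactant at its lowest located minimum at ωB97M-V/def2-TZVP//B3LYP-D3(BJ)/def2-SVP in the gas phase, came out 6.3 kcal/mol too large. In the calculation, the barrier in electronic energy above the reactant at its lowest located minimum at ωB97M-V/def2-TZVP//B3LYP-D3(BJ)/def2-SVP in the gas phase of the (methoxycarbonyl)methyl member lies 4.3 kcal/mol above that of the trifluoromethyl member.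

The two transition states come next, and here bond orders are Wiberg bond orders in the IAO basis, at B3LYP-D3(BJ)/def2-SVP. On the path from ring to open chain, the transition state is late in both members. From C7 the eye goes to N2, then to the bond N2-C4. The two members are about the same in the mean share of their change in bond order that the two breaking bonds have made and the share of its change in bond order that N2-C4 has made, all at the transition state. How evenly the bonds change appears in a synchronicity of 0.93 at the transition state of the trifluoromethyl member beside a synchronicity of 0.98 at the transition state of the (methoxycarbonyl)methyl member. Each path ends in an open-chain product and carbon monoxide, with `C/N=C(/C(=C=O)C(=O)OC)C(F)(F)F` in the one case and `C/N=C(\CC(=O)OC)C(=C=O)C(=O)OC` in the other. At that end, the reaction energy in electronic energy between the separate, relaxed molecules of the two sides at ωB97M-V/def2-TZVP//B3LYP-D3(BJ)/def2-SVP in the gas phase for the (methoxycarbonyl)methyl member, 31.0 kcal/mol, is higher than that for the trifluoromethyl member, 24.4 kcal/mol. For comparison, the barrier in electronic energy above the reactant at its lowest located minimum at B3LYP-D3(BJ)/def2-SVP in the gas phase for the trifluoromethyl member, 43.3 kcal/mol, is lower than that for the (methoxycarbonyl)methyl member, 47.5 kcal/mol.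

The remaining breaking bond is C4-C8, which joins the departing carbon to C8. The share of its change in bond order that C4-C8 has made at the transition state of the (methoxycarbonyl)methyl member, 75%, is larger than that at the transition state of the trifluoromethyl member, 65%. Does the share of its change in bond order made by C4-C8 go along with the barrier here?

In this pair the lower barrier in electronic energy above the reactant at its lowest located minimum at ωB97M-V/def2-TZVP//B3LYP-D3(BJ)/def2-SVP in the gas phase goes with the smaller share of its change in bond order that C4-C8 has made at the transition state.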